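In `O=S(=O)(c1ccccc1)[CH:2]=[N+:3]=[N-:5]` a phenylsulfonyl group sits on C2, the carbon that carries N3 and N5. In `FC(F)[C:4]#[CH:8]` a difluoromethyl group sits on C4, and its neighbour C8 bears a hydrogen. The product side is `O=S(=O)(c1ccccc1)[C@@H:2]1[N:3]=[N:5][CH:8]=[C:4]1C(F)F`.

As drawn, from left to right, this step is a 1,3-dipolar cycloaddition of a diazo compound to an alkyne.

Which bonds change as drawn? C2-C4 forms and N5-C8 forms, which closes a ring of five atoms. C2-N3 drops to a single bond, and the C4-C8 triple bond drops to a double bond.

How hard should the climb be? The forecaster reasoned that the phenylsulfonyl group would lower the highest occupied orbital of the dipole and make it less nucleophilic. It reasoned that the difluoromethyl group would also withdraw electrons from the alkyne, so that the orbital match between two electron-poor partners would be worse. The forecaster argued that the two groups would approach one another at the new bond, which would add a further penalty.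

How far down should the step lead? The forecaster reasoned that the driving force would be two pi bonds becoming two sigma bonds. It expected no extra stabilization from the new ring. It thought that the sulfonyl group would stabilize the dipole and that this dipole would give back less.

Now the height itself: what follows is electronic energy at ωB97M-V/def2-TZVP on geometries from B3LYP-D3(BJ)/def2-SVP in the gas phase wherever nothing else is named, with each barrier counted from the separated molecules. On this count the step has a barrier of 14.5 kcal/mol in electronic energy above the separated molecules at ωB97M-V/def2-TZVP//B3LYP-D3(BJ)/def2-SVP in the gas phase. The blind forecast of 18.0 kcal/mol for the barrier in electronic energy above the separated molecules at ωB97M-V/def2-TZVP//B3LYP-D3(BJ)/def2-SVP in the gas phase was 3.5 kcal/mol too high.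

What happens when the kind of energy changes? Zero-point energy is the energy of vibration that every molecule retains in its lowest state. With that term the step has a barrier of 15.4 kcal/mol in electronic energy with zero-point energy above the separated molecules at ωB97M-V/def2-TZVP//B3LYP-D3(BJ)/def2-SVP in the gas phase. Next in line comes a barrier of 15.0 kcal/mol in enthalpy above the separated molecules at ωB97M-V/def2-TZVP//B3LYP-D3(BJ)/def2-SVP in the gas phase. The step of the free energy brings a barrier of 28.4 kcal/mol in free energy (harmonic, 1 atm) above the separated molecules at ωB97M-V/def2-TZVP//B3LYP-D3(BJ)/def2-SVP in the gas phase. A separate treatment of the soft vibrations brings a barrier of 29.3 kcal/mol in free energy (low modes after Grimme, 1 atm) above the separated molecules at ωB97M-V/def2-TZVP//B3LYP-D3(BJ)/def2-SVP in the gas phase. The standard state comes last. The harmonic route now shows a barrier of 26.5 kcal/mol in free energy (harmonic, 1 M) above the separated molecules at ωB97M-V/def2-TZVP//B3LYP-D3(BJ)/def2-SVP in the gas phase. The route through the soft vibrations now shows a barrier of 27.4 kcal/mol in free energy (low modes after Grimme, 1 M) above the separated molecules at ωB97M-V/def2-TZVP//B3LYP-D3(BJ)/def2-SVP in the gas phase.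

From where is the climb counted? So far each barrier has started at the separated molecules. The count can also start elsewhere. That start gives a barrier of 19.8 kcal/mol in electronic energy above the complex of the two partners at ωB97M-V/def2-TZVP//B3LYP-D3(BJ)/def2-SVP in the gas phase. For the free energy of the last paragraph it gives a barrier of 21.1 kcal/mol in free energy (low modes after Grimme, 1 M) above the complex of the two partners at ωB97M-V/def2-TZVP//B3LYP-D3(BJ)/def2-SVP in the gas phase.

How far apart do the two starting points lie? Counted from the complex of the two partners the barrier in electronic energy at B3LYP-D3(BJ)/def2-SVP in the gas phase is 9.0 kcal/mol higher than counted from the separated molecules. The depth of the complex is no sharp number here: in a double-zeta basis close partners borrow each other's basis functions, and that lowers both the complex and the transition state by a few kcal/mol against the separated molecules.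

Where does the step lead? Concerning the end of the path, the blind forecast of -38.0 kcal/mol for the reaction energy in electronic energy between the separate, relaxed molecules of the two sides at ωB97M-V/def2-TZVP//B3LYP-D3(BJ)/def2-SVP in the gas phase was 20.9 kcal/mol too high. The step has a -58.9 kcal/mol reaction energy in electronic energy between the separate, relaxed molecules of the two sides at ωB97M-V/def2-TZVP//B3LYP-D3(BJ)/def2-SVP in the gas phase. The path has a -53.7 kcal/mol reaction energy in electronic energy between the minima at the two ends of the path at ωB97M-V/def2-TZVP//B3LYP-D3(BJ)/def2-SVP in the gas phase. The same path carries a -52.5 kcal/mol reaction energy in electronic energy between the minima at the two ends of the path at B3LYP-D3(BJ)/def2-SVP in the gas phase.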